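`CC(=O)[C:7]#[N+:4][O-:6].CO[C@@H](C)[CH:9]=[O:1]`

Five atoms form the ring in which the bonds change: C7, N4 and O6 of the one molecule, C9 and O1 of the other, in `CC(=O)[C:7]#[N+:4][O-:6].CO[C@@H](C)[CH:9]=[O:1]>>CO[C@@H](C)[C@H:9]1[O:6][N:4]=[C:7](C(C)=O)[O:1]1`. As drawn, from left to right, this step is a 1,3-dipolar cycloaddition of a nitrile oxide to a carbonyl group. C7 carries the acetyl group, N4 bears the formal positive charge and O6 the formal negative charge; C9 is the carbonyl carbon, and its neighbour carries the methoxy group. Two bonds form, C7-O1 and O6-C9. C7-N4 is drawn triple on the left and double on the right, and O1-C9 is drawn double on the left and single on the right. How high is the saddle point on the way to this ring? How far does that height depend on the kind of energy quoted, and how far on the level of theory?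

What follows is electronic energy at ωB97M-V/def2-TZVP on geometries from B3LYP-D3(BJ)/def2-SVP in the gas phase wherever nothing else is named, with each barrier counted from the separated molecules. The calculation places this step at a barrier in electronic energy above the separated molecules at ωB97M-V/def2-TZVP//B3LYP-D3(BJ)/def2-SVP in the gas phase that comes to 10.4 kcal/mol. Zero-point energy is the energy of vibration that a molecule keeps in its lowest vibrational state. With that term included, the step shows a barrier in electronic energy with zero-point energy above the separated molecules at ωB97M-V/def2-TZVP//B3LYP-D3(BJ)/def2-SVP in the gas phase that comes to 11.6 kcal/mol. The next kind of energy gives a barrier in enthalpy above the separated molecules at ωB97M-V/def2-TZVP//B3LYP-D3(BJ)/def2-SVP in the gas phase that comes to 10.9 kcal/mol. Beyond that comes a barrier in free energy (harmonic, 1 atm) above the separated molecules at ωB97M-V/def2-TZVP//B3LYP-D3(BJ)/def2-SVP in the gas phase that comes to 24.6 kcal/mol. The treatment of the low modes is varied next, which brings a barrier in free energy (low modes after Grimme, 1 atm) above the separated molecules at ωB97M-V/def2-TZVP//B3LYP-D3(BJ)/def2-SVP in the gas phase that comes to 25.4 kcal/mol. The standard state is varied next, and the harmonic treatment now has a barrier in free energy (harmonic, 1 M) above the separated molecules at ωB97M-V/def2-TZVP//B3LYP-D3(BJ)/def2-SVP in the gas phase that comes to 22.7 kcal/mol. With both changes in place, the step has a barrier in free energy (low modes after Grimme, 1 M) above the separated molecules at ωB97M-V/def2-TZVP//B3LYP-D3(BJ)/def2-SVP in the gas phase that comes to 23.5 kcal/mol.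

What do other levels give for the same saddle point? Keeping the structures of the saddle point and of the minima on both sides as B3LYP-D3(BJ)/def2-SVP gave them, the barrier in electronic energy above the separated molecules in the gas phase is 7.9 kcal/mol at B3LYP-D3(BJ)/def2-SVP, 9.7 kcal/mol at M06-2X/6-31G(d), 8.7 kcal/mol at PBE0-D3(BJ)/def2-SVP, 14.6 kcal/mol at ωB97X-D/def2-TZVP and 10.4 kcal/mol at ωB97M-V/def2-TZVP. Each shift can also be read against the level of the geometries. For the first of these comparisons, in electronic energy in the gas phase, the change from B3LYP-D3(BJ)/def2-SVP to M06-2X/6-31G(d)//B3LYP-D3(BJ)/def2-SVP raises the barrier, counted from the separated molecules, by 1.8 kcal/mol. For the second, in electronic energy in the gas phase, the change from B3LYP-D3(BJ)/def2-SVP to PBE0-D3(BJ)/def2-SVP//B3LYP-D3(BJ)/def2-SVP moves the barrier, counted from the separated molecules, by 0.8 kcal/mol, which counts as about the same. For the third, in electronic energy in the gas phase, the change from B3LYP-D3(BJ)/def2-SVP to ωB97X-D/def2-TZVP//B3LYP-D3(BJ)/def2-SVP raises the barrier, counted from the separated molecules, by 6.7 kcal/mol.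

The step leads to `CO[C@@H](C)[C@H:9]1[O:6][N:4]=[C:7](C(C)=O)[O:1]1`, in which C7, O1, C9, O6 and N4 make up a ring of five atoms. The step has a -24.2 kcal/mol reaction energy in electronic energy between the minima at the two ends of the path at B3LYP-D3(BJ)/def2-SVP in the gas phase. It ends with a -32.1 kcal/mol reaction energy in electronic energy between the minima at the two ends of the path at ωB97M-V/def2-TZVP//B3LYP-D3(BJ)/def2-SVP in the gas phase.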